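`Cl[C:7]1=[C:2](c2ccncc2)[CH2:5][C:3](=[O:9])[CH2:8]1`

Start with C8-C3 and C5-C3, the bonds to be broken here, and find them in the reaction as drawn: `Cl[C:7]1=[C:2](c2ccncc2)[CH2:5][C:3](=[O:9])[CH2:8]1>>[O+:9]#[C-:3].Cl[C:7](=[CH2:8])[C:2](c1ccncc1)=[CH2:5]`. The step drawn here, read from left to right, is a cheletropic loss of carbon monoxide from a cyclic ketone to a diene.

What is the reactant? It is a ring of five carbon atoms: going round, you meet C7, C2, C5, C3 and C8, and C8 is bonded back to C7. C3 is the ketone carbon and carries O9 through a double bond. On either side of C3 stands a methylene group, C5 on one side and C8 on the other, each with two hydrogens. Across the ring from C3 lies the double bond C7-C2. C7 bears a chlorine atom. C2 bears a pyridine ring, joined through the ring carbon across from the nitrogen. None of the atoms of that pyridine ring appears among the bonds that change.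

And what has to be made? Which new connections appear between atoms? None: every pair of atoms bonded in the products is already bonded in the reactant. The rest of the change lies in bond orders. One molecule stands on the left, two on the right.

Take the small product. C8-C3 breaks, and C5-C3 breaks in the same step. C3 then bears O9 alone, and C3-O9 rises to a triple bond. That pair is carbon monoxide, drawn with a formal negative charge on C3 and a formal positive charge on O9.

Now the four carbons that remain, an open chain in the order C8, C7, C2, C5. C8-C7 rises to a double bond, C2-C5 rises to a double bond, and C7-C2 drops to a single bond. C8 and C5 are now methylene ends of the diene, the chlorine atom is on C7, and the pyridine ring is on C2.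

Counted from the reactant at its lowest located minimum; in this class one molecule passes through the saddle point; all at B3LYP-D3(BJ)/def2-SVP, geometries and harmonic frequencies too, as an ideal gas at 298.15 K and 1 atm. From electronic to Gibbs free energy a barrier adds three changes: zero-point energy, thermal enthalpy, and entropy times minus the temperature. In electronic energy 56.2 kcal/mol, in free energy 53.3 kcal/mol: this reaction's correction comes to -2.9 kcal/mol. The entropy term alone comes to -0.5 kcal/mol: a single molecule keeps its translation and nearly all its rotation on the way to the saddle point. Over 383 counted reactions of the class: a median of -3.0 kcal/mol, -3.6 kcal/mol to -2.4 kcal/mol for four in five; here it lies inside that range. Among these reactions a correction of -3.0 kcal/mol brought the electronic barrier to the one in free energy, within a margin of 0.6 kcal/mol, in at least four cases in five. Here: 53.2 kcal/mol with the median correction, 53.3 kcal/mol by the calculation: 0.1 kcal/mol apart, inside the margin.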